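How far does this step's barrier shift between two kinds of calculation, and what should I allow for on a next step of its kind?

Start with the groups on the drawing, `C/[CH:5]=[C:9](O)\[C:1](N)=[CH:8]/N>>C[C@@H:5]1[C:9](O)=[C:1](N)[C@H:8]1N`: along the carbon chain C5, C9, C1, C8, a methyl group sits on C5, a hydroxyl group on C9, and an amino group on each of C1 and C8. This step is classed by the bonds that change in it: a carbon-carbon bond forms, a carbon-carbon single bond becomes a double bond and two carbon-carbon double bonds become single bonds; the other members are steps that start from one molecule, taken from a public data set and computed anew, that share this pattern. Of a structure only the changing bonds, and which of them have an atom in common, decide on membership; 10 non-hydrogen atoms is the largest member's size.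

The reactant is an open-chain diene: its double bonds are C5-C9 and C1-C8, joined by the single bond C9-C1. The two end carbons, C5 and C8, each also carry one hydrogen, and the two inner carbons, C9 and C1, carry none. In the step the ends of the diene meet. C8-C5 forms as a new bond, C9-C5 drops to a single bond, C1-C8 drops to a single bond, and C9-C1 rises to a double bond. At the saddle point the reacting atoms form a ring of four atoms. The product is a cyclobutene, a ring of four carbons closed by the new bond: C9 bears the hydroxyl group and C1 an amino group at the ring's double bond, while C5 bears the methyl group and a hydrogen and C8 the other amino group and a hydrogen, both drawn as stereocentres.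

On geometries from B3LYP-D3(BJ)/def2-SVP throughout: electronic energies in the gas phase, with barriers from the minimum at the reactant end of the path. From B3LYP-D3(BJ)/def2-SVP to ωB97M-V/def2-TZVP this step's barrier goes from 48.7 kcal/mol to 50.9 kcal/mol: by +2.2 kcal/mol. Of its class 388 steps are computed alike: for them that move has a median of +1.2 kcal/mol, and eight of ten lie between -0.1 kcal/mol and +2.5 kcal/mol: this step lies inside that span. The class moves by +1.2 kcal/mol in the median, by less than its allowance; on a single step the median may help or not; what carries over to a next step computed alike is the barrier at B3LYP-D3(BJ)/def2-SVP plus the class's median, with an allowance of 1.3 kcal/mol, as an estimate of the barrier at ωB97M-V/def2-TZVP: eight of ten or more of the counted steps lay inside. This step's own barriers, 48.7 kcal/mol at B3LYP-D3(BJ)/def2-SVP and 50.9 kcal/mol at ωB97M-V/def2-TZVP, differ by 2.2 kcal/mol; once the median is added the distance is 1.0 kcal/mol (the sum: 49.9 kcal/mol): within the allowance. This step is itself among the 388 steps counted.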